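The forecaster could see the drawn structures of one step, the bonds that change, the level and the medium. It could see no length, no charge and no energy from the calculation. The step as drawn is `CC[C:9](C(=O)OC)=[N+:6]=[N-:4].CS[C:7]#[CH:8]>>CC[C@@:9]1(C(=O)OC)[N:6]=[N:4][CH:8]=[C:7]1SC`.

The step drawn here, read from left to right, is a 1,3-dipolar cycloaddition of a diazo compound to an alkyne.

Partner A is `CC[C:9](=[N+:6]=[N-:4])C(=O)OC`, which bears N4, N6 and C9, and partner B is `[CH:8]#[C:7]SC`, which bears C7 and C8. Two bonds form, C9-C7 and N4-C8, and a ring of five atoms closes. In that ring C9 bears the ethyl group and the ester group, C7 bears the methylthio group and C8 keeps its hydrogen. The drawn product has a double bond between C7 and C8 and another between N4 and N6.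

Which of the two contacts should be the tighter one at the transition state? The forecaster reasoned that the ester group would draw electron density away from the dipole and that the sulfur would push electron density into the triple bond. It reasoned that C8 should be the nucleophilic end of the alkyne and that N4 should be the electrophilic end of the diazo group. The forecaster expected the N4-C8 contact to be the shorter of the two. The forecaster thought that the two substituents on C9 and the methylthio group on C7 would hold the C9-C7 contact back.

How high should the barrier be, and where on the path should the saddle point lie? The forecaster expected the two substituents at the diazo carbon to push the barrier up. It reasoned that the match between the two partners should hold the barrier down. The forecaster reasoned that ring formation would be strongly exothermic and that the transition state should be early.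

What does the saddle point look like? The calculation locates one with a single imaginary frequency of 444i cm-1. It is the transition state in which the ester carbonyl group is s-trans to the C9-N6 bond, with the reacting atoms in a ring of five. Of the stretching of the two forming bonds in the imaginary mode, C9-C7 makes up 47%. The new carbon-carbon contact stands at a C9-C7 distance of 2.32 Å at the transition state. The forecast of 2.50 Å for C9-C7 turned out 0.18 Å too long. The nitrogen-carbon contact then comes in at an N4-C8 distance of 2.16 Å. The forecast of 2.15 Å for N4-C8 turned out 0.01 Å too short, which counts as a hit. The closed ring has a C9-C7 distance of 1.51 Å at the product end of the path and an N4-C8 distance of 1.41 Å.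

How far have the bonds come at that point? By bond order is meant the Wiberg bond order in the IAO basis, by charge the IAO charge, at B3LYP-D3(BJ)/def2-SVP. The optimised structure has C9-C7 with a bond order of 0.27 at the transition state and N4-C8 with a bond order of 0.32. Among the bonds already present in the partners, it has C9-N6 with a bond order of 1.25, C7-C8 with a bond order of 2.45 and N6-N4 with a bond order of 2.28. C9-C7 stands at 27% of its change in bond order, and N4-C8 stands at 28% of its change in bond order. On average the two forming bonds stand at 27% of their change in bond order. At the transition state, N4-C8 and C9-C7 are about equally far along. Along the path the bonds change in one stage, with a synchronicity of 0.99 at the transition state. The blind forecast that the transition state would be early holds: the saddle point is early.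

Has charge passed between the partners by then? Partner A has given up 0.09 e of charge at the transition state, and partner B has taken up 0.09 e of charge at the transition state.

What do the energies of the two partners look like before they meet? Here the level is ωB97M-V/def2-TZVP//B3LYP-D3(BJ)/def2-SVP in the gas phase, energies are told in electronic energy and a barrier is measured from the separated molecules, save where something else is named. Partner A has the HOMO of partner A at -6.4 eV at B3LYP-D3(BJ)/def2-SVP and the LUMO of partner A at -1.8 eV at B3LYP-D3(BJ)/def2-SVP. Partner B has the HOMO of partner B at -6.2 eV at B3LYP-D3(BJ)/def2-SVP and the LUMO of partner B at -0.1 eV at B3LYP-D3(BJ)/def2-SVP. Across the two partners, the gap from the HOMO of partner A to the LUMO of partner B at B3LYP-D3(BJ)/def2-SVP, 6.2 eV, is larger than the gap from the HOMO of partner B to the LUMO of partner A at B3LYP-D3(BJ)/def2-SVP, 4.4 eV.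

What does closing the ring give, and how high is the pass on the way there? The two sides of the drawn step stand apart by a -51.3 kcal/mol reaction energy at ωB97M-V/def2-TZVP//B3LYP-D3(BJ)/def2-SVP in the gas phase, in electronic energy, between the separate, relaxed molecules of the two sides. To reach the ring, the partners must cross a 15.6 kcal/mol barrier at ωB97M-V/def2-TZVP//B3LYP-D3(BJ)/def2-SVP in the gas phase, in electronic energy, above the separated molecules. The blind forecast of 17.5 kcal/mol for the barrier in electronic energy above the separated molecules at ωB97M-V/def2-TZVP//B3LYP-D3(BJ)/def2-SVP in the gas phase turned out 1.9 kcal/mol too high, which counts as a hit.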